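We begin with what the forecaster saw, and what it never saw. It had the drawn structures, the list of bonds that change, the level and the medium; every energy, length and charge of the calculation stayed hidden from it. Let us put the same drawing on the board: `COc1ccc([C:5]2=[CH:1][C:8](=O)[C@@H:3]2F)cc1>>COc1ccc(/[C:5]([CH:1]=[C:8]=O)=[CH:3]\F)cc1`.

The left side is a four-membered ring with one carbon-carbon double bond and a ketone inside the ring. Now the atoms. C5 carries the methoxyphenyl group and is double-bonded to C1. C8 carries the carbonyl oxygen, and C3 carries fluorine and one hydrogen. On the right the ring is open. C8-C3 breaks. C5-C3 rises to a double bond, C1-C5 drops to a single bond, and C8-C1 rises to a double bond, which leaves C8 as the central carbon of a ketene.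

As drawn, from left to right, this step is an electrocyclic ring opening of a cyclobutenone to a vinylketene.

The forecaster reasoned that fluorine on C3 would rotate outward and away from the developing ketene. It argued that this motion would lower the barrier, since the lone pairs of fluorine should avoid the filled breaking orbital. The methoxyphenyl group on C5 was thought to add a further small lowering through conjugation with the migrating double bond. The carbonyl at C8 was expected to weaken the adjacent C8-C3 bond. From these effects the forecaster inferred a single figure for the barrier. The forecaster judged the step to be close to thermoneutral, and it concluded that the transition state should lie roughly midway along the path. It pictured C8-C3 at that point as stretched well beyond a single bond and not yet severed.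

Now we turn to the calculation and walk along the path. The path runs in one stage, and the saddle point has a single imaginary frequency of 522i cm-1. We look at the breaking bond in the optimised structures, which have a C8-C3 distance of 1.57 Å at the reactant end of the path and a C8-C3 distance of 2.11 Å at the transition state. The forecast of 2.10 Å for C8-C3 was 0.01 Å too short, which counts as a hit.

To follow the electrons we need a definition on the board: by bond order is meant the Wiberg bond order in the IAO basis, by charge the IAO charge, at B3LYP-D3(BJ)/def2-SVP. The calculation places 0.35 e on C8 at the reactant end of the path and 0.38 e on C8 at the transition state. The neighbouring ring carbon has 0.12 e on C3 at the reactant end of the path and 0.05 e on C3 at the transition state.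

Then we ask how far each bond has come. The saddle point carries a C8-C3 bond order of 0.40 and a C8-C1 bond order of 1.37. Beside these stand a C5-C3 bond order of 1.29 and a C1-C5 bond order of 1.30. C8-C3 has covered 58% of the way to its product bond order. On where the saddle point lies along the path, the blind forecast that the transition state would be central holds: the transition state is central.

Energies come last, and we fix their convention now: unless something else is named, an energy here is an electronic energy at PBE0-D3(BJ)/def2-TZVP on geometries from B3LYP-D3(BJ)/def2-SVP in the gas phase, and a barrier is counted from the minimum at the reactant end of the path. We take the surrounding medium to begin with. Going from the gas phase to the SMD (solvation model based on density) continuum model of toluene at B3LYP-D3(BJ)/def2-SVP, in electronic energy, raises the barrier, counted from the reactant at its lowest located minimum, by 1.9 kcal/mol. Next to it, going from the gas phase to the SMD (solvation model based on density) continuum model of acetonitrile at B3LYP-D3(BJ)/def2-SVP, in electronic energy, raises the barrier, counted from the reactant at its lowest located minimum, by 2.8 kcal/mol.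

Now we ask how high the climb is for the bare molecule. The barrier in electronic energy above the minimum at the reactant end of the path in the gas phase, always with the saddle point and the minima on both sides as optimised at B3LYP-D3(BJ)/def2-SVP, comes to 22.6 kcal/mol at B3LYP-D3(BJ)/def2-SVP, 26.3 kcal/mol at ωB97M-V/def2-TZVP, 27.4 kcal/mol at ωB97X-D/6-311+G(d,p), 27.5 kcal/mol at ωB97X-D/def2-SVP and 24.8 kcal/mol at PBE0-D3(BJ)/def2-TZVP. The blind forecast of 26.0 kcal/mol for the barrier in electronic energy above the minimum at the reactant end of the path at PBE0-D3(BJ)/def2-TZVP//B3LYP-D3(BJ)/def2-SVP in the gas phase was 1.2 kcal/mol too high, which counts as a hit.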